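Student: When the methyl group and the hydrogen both change places in this rearrangement, which of them goes when, and how high is the climb?

Let us start with what the drawing shows. The reactant is `[H]/[N:6]=[C:9](/N)N(C)C[CH:4]([NH2:8])[CH3:3]` and the product is `[H]/[N:8]=[CH:4]/CN(C)[C:9](N)([NH2:6])[CH3:3]`. C4 is a saturated carbon that carries the methyl carbon C3, the amino nitrogen N8 and a methylene group. That methylene group is joined to a nitrogen bearing a methyl group, and this nitrogen is in turn joined to C9. C9 carries an amino group of its own and is doubly bonded to N6, which holds one hydrogen. H8 is one of the hydrogens on N8. Four bonds are remade. C3-C9 forms and N6-H8 forms, while C4-C3 breaks and N8-H8 breaks. In the drawn product C4-N8 rises to a double bond and C9-N6 drops to a single bond. At the transition state the reacting atoms form a ring of six atoms.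

What would one expect from the structures alone? A forecaster reasoned that a saturated carbon is a costly group to hand across such a ring. It pictured the methyl carbon held between its old and its new partner with poor overlap, and it thought that C9 attracts it only weakly. The barrier was therefore expected to lie above those of pure hydrogen transfers. The forecaster judged the step to be about balanced in energy, so it expected the transition state to be central. The forecaster thought of the hydrogen as the mobile piece. It expected N8-H8 to stretch at the outset and N6-H8 to form only once the methyl group was partly displaced. The forecaster argued that light and heavy atoms move on different timescales, so the path should show two stages.

Now to the calculation, beginning with two conventions. For the energies, the level is B3LYP-D3(BJ)/def2-SVP in the gas phase and the energies are given in electronic energy, unless something else is named; a barrier is counted from the minimum at the reactant end of the path. For the bonds, by bond order is meant the Wiberg bond order in the IAO basis, by charge the IAO charge.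

Follow the path from the reactant end and look at the top of the climb, where the thing to watch is how H8 stands between its two nitrogens and how C3 stands between its two carbons: 45% into the stretch of the path in which the bonds change, the electronic energy at B3LYP-D3(BJ)/def2-SVP in the gas phase stands at 80.1 kcal/mol above the minimum at the reactant end of the path; C3-C9 is 2.40 Å long (bond order 0.25), N6-H8 is 1.06 Å long (0.74), C4-C3 is 2.19 Å long (0.42), N8-H8 is 1.75 Å long (0.16). As for the place of the saddle point, the transition state comes at 45% of the stretch of the path in which the bonds change. On its character: the blind forecast that the transition state would be central does not hold: judged by how far the bond changes have come, the transition state is late.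

How high is that point? The path's own level yields a barrier of 80.1 kcal/mol in electronic energy above the minimum at the reactant end of the path at B3LYP-D3(BJ)/def2-SVP in the gas phase. A single-point energy on the same geometry yields a barrier of 85.9 kcal/mol in electronic energy above the minimum at the reactant end of the path at ωB97M-V/def2-TZVP//B3LYP-D3(BJ)/def2-SVP in the gas phase. Concerning the height, the blind forecast of 62.0 kcal/mol for the barrier in electronic energy above the minimum at the reactant end of the path at B3LYP-D3(BJ)/def2-SVP in the gas phase was 18.1 kcal/mol too low.

Beyond the top, keep your eye on the methyl carbon and its distance to C9 and to C4: 73% into the stretch of the path in which the bonds change, the electronic energy at B3LYP-D3(BJ)/def2-SVP in the gas phase stands at 68.1 kcal/mol above the minimum at the reactant end of the path; C3-C9 is 2.10 Å long (bond order 0.65), N6-H8 is 1.03 Å long (0.83), C4-C3 is 2.47 Å long (0.09), N8-H8 is 1.87 Å long (0.08).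

Now your question about the sequence. For the hydrogen against the new carbon-carbon bond, along the path N6-H8 changes before C3-C9. The same question for the other bond to H8 has the answer that along the path N8-H8 changes before C3-C9. To locate these changes, N8-H8 reaches half of its change at 20% of the stretch of the path in which the bonds change, and N6-H8 reaches half of its change at 20% of that stretch. For the methyl carbon's new bond, C3-C9 reaches half of its change at 61% of that stretch. Between the two bonds to H8 themselves: the blind forecast that N8-H8 would change before N6-H8 along the path does not hold: along the path N8-H8 and N6-H8 change together. The forecast that the path would run in two stages does not hold: along the path the bonds change in one stage.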